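Notes to self on one cycloaddition. The forecaster saw the drawn structures, the list of changing bonds, the level and the medium; it saw no number from the calculation. The reaction is `Cl[C:7]([CH:1]=[CH2:8])=[CH2:9].CO/[CH:5]=[CH:3]/C#N>>CO[C@@H:5]1[CH2:9][C:7](Cl)=[CH:1][CH2:8][C@H:3]1C#N`, and partner A is `[CH2:8]=[CH:1][C:7](=[CH2:9])Cl`, which bears C1, C7, C8 and C9, and partner B is `CO/[CH:5]=[CH:3]/C#N`, which bears C3 and C5. From the drawing alone: C8-C3 forms and C9-C5 forms, which closes a ring. C8-C1 drops to a single bond, C7-C9 drops to a single bond, C3-C5 drops to a single bond, and C1-C7 rises to a double bond. The chlorine sits on C7, the methoxy group on C5, the cyano group on C3. The arrangement treated is the exo one, with six reacting atoms in a ring.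

Now the reasoning from the structures. The forecaster reasoned that the chlorine leaves partner A only a weak donor, with C9 as its nucleophilic end. It thought that the methoxy group pushes and the cyano group pulls across C3-C5, so that C5 should be the electrophilic carbon. The forecaster expected C9-C5 to be the shorter of the two forming bonds at the saddle point. It reasoned that the methoxy donor partly satisfies the cyano acceptor inside partner B, so the barrier should lie above that of a plain diene with a plain cyano alkene. The forecaster also argued that the exo arrangement would add something to the barrier. Bond formation was expected to be partial on both sides, so the forecaster judged the transition state neither early nor late.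

On to the geometry. The optimised saddle point has a single imaginary frequency of 553i cm-1, and the path has a single stage. One new bond appears there as C8-C3 measuring 2.31 Å at the transition state. The forecast of 2.42 Å for C8-C3 is 0.11 Å longer than the calculated value and counts as a hit. The other new bond appears as C9-C5 measuring 2.10 Å. For this contact, the forecast of 2.18 Å for C9-C5 is 0.08 Å longer than the calculated value and counts as a hit.

How far along are the bonds? A convention to fix before reading anything: bond orders are Wiberg bond orders in the IAO basis and charges are IAO charges, at B3LYP-D3(BJ)/def2-SVP. In bond-order terms, C8-C3 has made 35% of its change in bond order at the transition state, and C9-C5 has made 45% of its change in bond order. On average the two forming bonds stand at 40% of their change in bond order, and the calculation assigns a synchronicity of 0.88 at the transition state. As to where the saddle point lies, the blind forecast that the transition state would be central holds: the saddle point is central.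

What about charge moving between the partners? By the computed charges, partner A has given up 0.04 e of charge at the transition state.

Energies come now, and the convention is this: what follows is electronic energy at ωB97M-V/def2-TZVP on geometries from B3LYP-D3(BJ)/def2-SVP in the gas phase wherever nothing else is named, with each barrier counted from the separated molecules. Splitting the cost between the fragments, the 23.2 kcal/mol of electronic energy to distort partner A, the 14.8 kcal/mol of electronic energy to distort partner B and the electronic interaction energy of -18.4 kcal/mol between them add up to the barrier of 19.6 kcal/mol in electronic energy above the separated molecules at B3LYP-D3(BJ)/def2-SVP in the gas phase. Across the whole reaction the calculation finds a reaction energy in electronic energy between the separate, relaxed molecules of the two sides at ωB97M-V/def2-TZVP//B3LYP-D3(BJ)/def2-SVP in the gas phase that comes to -42.2 kcal/mol. The number I want to remember for the climb is a barrier in electronic energy above the separated molecules at ωB97M-V/def2-TZVP//B3LYP-D3(BJ)/def2-SVP in the gas phase that comes to 25.7 kcal/mol. Against that number, the blind forecast of 23.5 kcal/mol for the barrier in electronic energy above the separated molecules at ωB97M-V/def2-TZVP//B3LYP-D3(BJ)/def2-SVP in the gas phase lies 2.2 kcal/mol under the calculated value.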